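What barrier does the calculation give for this loss of methane from isopropylformamide in two kinds of calculation on one set of geometries, and where does the step stand among the steps of its class? In `C[CH:5]([NH:6]C=O)[CH3:2]>>C[C-:5]=[NH+:6]C=O.[CH4:2]`, the reacting carbon C5 bears the methyl group C2, a second methyl group without a label, the hydrogen H5 and the amide nitrogen N6. In this step a carbon-hydrogen bond forms, a carbon-carbon bond breaks, a carbon-hydrogen bond breaks and a carbon-nitrogen single bond becomes a double bond; the steps of its class, steps that start from one molecule, taken from two public data sets and computed anew, all share this pattern of bonds between the same elements. Of a structure only the changing bonds, and which of them have an atom in common, decide on membership; 10 non-hydrogen atoms is the largest member's size. The reactant `C[CH:5]([CH3:2])[NH:6]C=O` is an amide of formic acid, and its nitrogen N6 carries one hydrogen, the formyl group and the isopropyl carbon C5. The hydrogen H5 passes from C5 to the methyl carbon C2: C5-H5 breaks and C2-H5 forms. C2-C5 breaks in the same step, and C2 departs with H5 as methane, `C`. Both bonds that break sit on C5, and the new bond joins two atoms that are each bonded to C5 in the reactant. In `C[C-:5]=[NH+:6]C=O`, C5-N6 rises to a double bond; C5 now bears the unlabelled methyl group and a formal negative charge, and N6 bears a formal positive charge. At the saddle point three of the four named atoms form a ring, and the other labelled atom lies outside it. Barriers from the minimum at the reactant end of the path, in electronic energy, in the gas phase, on geometries optimised at B3LYP-D3(BJ)/def2-SVP. Between B3LYP/def2-SVP and B3LYP-D3(BJ)/def2-SVP this step's barrier moves by +0.1 kcal/mol: from 84.5 kcal/mol to 84.6 kcal/mol. Eight of ten of the 94 steps of its class computed alike show a move between -0.5 kcal/mol and +0.4 kcal/mol, with a median of 0.0 kcal/mol: this step lies inside that span. In the median the class hardly moves, by 0.0 kcal/mol: what matters is the allowance; take the barrier at B3LYP/def2-SVP of a next step computed alike and add the median of its class; the barrier at B3LYP-D3(BJ)/def2-SVP should lie within 0.5 kcal/mol of that: it held in eight of ten or more of these steps. Left as it stands, this step's 84.5 kcal/mol at B3LYP/def2-SVP lies 0.1 kcal/mol from its barrier at B3LYP-D3(BJ)/def2-SVP; once the median is added the distance is 0.1 kcal/mol (the sum: 84.5 kcal/mol): within the allowance. This step belongs to the 94 steps counted.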